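Question: for the step drawn below, how long are the two forming bonds at the transition state, what does that transition state look like, and how high is the barrier?

The forecaster had the two structures in front of it, along with the bonds that change, the level and the medium, and it had no number of the calculation. The reaction as drawn is `CO[C:9]([CH:2]=[CH2:6])=[CH2:8].N#C[C:7](C#N)=[CH2:5]>>CO[C:9]1=[CH:2][CH2:6][CH2:5][C:7](C#N)(C#N)[CH2:8]1`. The step drawn here, read from left to right, is a Diels-Alder reaction. Partner A is `[CH2:6]=[CH:2][C:9](=[CH2:8])OC`, which bears C2, C6, C8 and C9, and partner B is `[CH2:5]=[C:7](C#N)C#N`, which bears C5 and C7.

Partner A is a chain of four carbons, running C8, C9, C2, C6, with a methoxy group on C9. Its double bonds are drawn at C9-C8 and C6-C2. Partner B has a methylene end, C5, joined by a double bond to C7, and C7 bears two cyano groups. Two bonds form, C6-C5 and C8-C7, and they close a six-membered ring. C2-C9 rises to a double bond, while C6-C2, C9-C8 and C5-C7 each drop to a single bond.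

The forecaster reasoned that the methoxy group on C9 would raise the highest occupied orbital of partner A and, mistakenly, that it would put that orbital's largest coefficient on C6; a donor on C9 puts it on C8. The forecaster expected the two cyano groups to lower the lowest unoccupied orbital of partner B and to concentrate its largest coefficient on C5. From its mistaken premise about C6, the forecaster pictured the contact between C6 and C5 as the main orbital interaction, so that C6-C5 should be short at the transition state. The forecaster argued, mistakenly, that C8-C7 would join two substituted carbons; only C7 is substituted, and C8 is a methylene end. The forecaster thought that the rehybridization of C7 would delay this bond and leave that distance long. The forecaster reasoned that so strong a match between the partners should give a low barrier. The forecaster concluded that one bond well on and the other barely begun in an exothermic reaction would mean an early transition state.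

What does the calculation say about the path itself? The path has a single stage, and its saddle point has a single imaginary frequency of 494i cm-1. In that mode, C6-C5 makes up 89% of the stretching of the two forming bonds in the imaginary mode, and C8-C7 makes up 11% of the stretching of the two forming bonds in the imaginary mode.

Now the distances in the optimised structure. One of the two forming bonds appears with C6-C5 measuring 1.97 Å at the transition state, and the forecast of 2.02 Å for C6-C5 turned out 0.05 Å too long, which counts as a hit. The other appears with C8-C7 measuring 2.66 Å; the forecast of 2.85 Å for C8-C7 turned out 0.19 Å too long. The path ends with C6-C5 measuring 1.54 Å at the product end of the path and C8-C7 measuring 1.57 Å.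

How far have the bonds come at the saddle point? Bond orders are Wiberg bond orders in the IAO basis and charges are IAO charges, at B3LYP-D3(BJ)/def2-SVP. The two forming bonds stand at a bond order of 0.52 for C6-C5 at the transition state and a bond order of 0.17 for C8-C7. The bonds drawn double in the reactants stand at a bond order of 1.43 for C6-C2, a bond order of 1.51 for C9-C8 and a bond order of 1.33 for C5-C7. The bond drawn single between the two inner carbons of partner A stands at a bond order of 1.27 for C2-C9. C6-C5 has covered 52% of the way to its product bond order, and C8-C7 has covered 18% of the way to its product bond order. The two forming bonds have made 35% of their change in bond order on average, and the blind forecast that the transition state would be early holds: the transition state is early.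

Between the partners, partner A has given up 0.25 e of charge at the transition state, and partner B has taken up 0.25 e of charge at the transition state.

That leaves the energies. The level is ωB97M-V/def2-TZVP//B3LYP-D3(BJ)/def2-SVP in the gas phase, the energies are given in enthalpy and a barrier is counted from the separated molecules, unless something else is named. Over the whole step the calculation arrives at a reaction energy of -43.9 kcal/mol at ωB97M-V/def2-TZVP//B3LYP-D3(BJ)/def2-SVP in the gas phase, in enthalpy, between the separate, relaxed molecules of the two sides. The climb to the transition state comes out as a barrier of 15.5 kcal/mol at ωB97M-V/def2-TZVP//B3LYP-D3(BJ)/def2-SVP in the gas phase, in enthalpy, above the separated molecules. The blind forecast of 12.0 kcal/mol for the barrier in enthalpy above the separated molecules at ωB97M-V/def2-TZVP//B3LYP-D3(BJ)/def2-SVP in the gas phase turned out 3.5 kcal/mol too low.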